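Which bonds have to be made and broken when `CC(C)[C:5](/[CH:6]=[CH:7]\[CH:1]=[CH:4]\C)=[C:8]=O>>CC(C)[C:5]1=[CH:6][CH:7]=[CH:1][C@@H:4](C)[C:8]1=O` runs from left to right?

As drawn, from left to right, this step is a six-electron ring closure of a dienylketene to a cyclohexa-2,4-dienone.

One bond forms, C8-C4, and no bond breaks outright. In the reactant, C8 is the central carbon of the ketene, doubly bonded to oxygen and to C5. C5 also carries an isopropyl group and the chain: C6 doubly bonded to C7, then C1 doubly bonded to C4. C4, the end of the chain, carries a methyl group and one hydrogen. C8-C5 drops to a single bond, C6-C7 drops to a single bond, and C1-C4 drops to a single bond. C5-C6 rises to a double bond, and C7-C1 rises to a double bond. The product has a new six-membered ring of carbons, closed by C8-C4: C8 is now a ring ketone carbon, and C4 is a stereocentre bearing its methyl group and hydrogen.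

Geometries from B3LYP-D3(BJ)/def2-SVP; on them electronic energies in the gas phase, barriers from the reactant at its lowest located minimum. -0.7 kcal/mol: by so much this step's barrier moves from M06-2X/def2-TZVP, 12.9 kcal/mol, to ωB97M-V/def2-TZVP, 12.2 kcal/mol. Over 115 steps of the class, computed alike, that change has a median of -0.7 kcal/mol; its middle eight tenths run from -1.1 kcal/mol to -0.4 kcal/mol: this step lies inside that span. For a next step of this class computed alike, add the class's median to its barrier at M06-2X/def2-TZVP and allow 0.4 kcal/mol either way for the barrier at ωB97M-V/def2-TZVP: eight of ten or more of the counted steps lay inside. With nothing added this step's barriers at M06-2X/def2-TZVP and at ωB97M-V/def2-TZVP lie 0.7 kcal/mol apart; adding the median gives 12.2 kcal/mol and leaves 0.0 kcal/mol: within the allowance. The 115 steps counted include this step.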